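`CC(C)(C)[c:6]1[n:8][n:9][cH:2][n:10][n:5]1.[CH:4]#[CH:1]>>CC(C)(C)[C@:6]12[N:8]=[N:9][C@H:2]([N:10]=[N:5]1)[CH:1]=[CH:4]2`

`CC(C)(C)[c:6]1[n:8][n:9][cH:2][n:10][n:5]1.CO[C:4]#[CH:1]>>CO[C:4]1=[CH:1][C@H:2]2[N:9]=[N:8][C@:6]1(C(C)(C)C)[N:5]=[N:10]2`

As drawn, from left to right, either reaction is a Diels-Alder reaction of an azine with an alkyne.

The azine is the same in the hydrogen member and the methoxy member: a six-membered ring of four nitrogen atoms and two carbon atoms. Around this ring the atoms run C6, N8, N9, C2, N10, N5, which places C2 across from C6, with a pair of nitrogen atoms on either side. C6 bears a tert-butyl group and C2 bears a hydrogen atom. The partner in each case is a terminal alkyne, with C4 triple-bonded to C1 and a hydrogen atom on C1. In both reactions two bonds form, C6-C4 and C2-C1, and no bond is drawn as breaking outright. C6-N5, C6-N8, N10-C2 and N9-C2 drop to single bonds, N5-N10 and N8-N9 rise to double bonds, and C4-C1 goes from a triple to a double bond. The one group that is changed stands on C4, an atom that gains a bond: a hydrogen atom in the hydrogen member, and a methoxy group, attached through its oxygen, in the methoxy member. Each product is a bicycle whose bridgeheads C6 and C2 are linked by three two-atom bridges, N8-N9, N5-N10 and C4-C1, each drawn with a double bond.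

The kind of energy and the medium stay the same throughout: electronic energy, in the gas phase; either member's barrier starts from the separated molecules; gaps of 1.0 kcal/mol or less are left uncalled; each structure is the one optimised at B3LYP-D3(BJ)/def2-SVP, whatever the level of its energy.

The barriers at M06-2X/def2-TZVP are 17.3 kcal/mol for the hydrogen member and 20.2 kcal/mol for the methoxy member: the hydrogen member has the lower barrier, by 2.9 kcal/mol.

At ωB97M-V/def2-TZVP the calculation gives 17.7 kcal/mol for the hydrogen member and 19.5 kcal/mol for the methoxy member; the gap is 1.8 kcal/mol, and the lower barrier is the hydrogen member's.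

With the change of level the hydrogen member's barrier moves by +0.4 kcal/mol and the methoxy member's by -0.7 kcal/mol; the gap, the methoxy member's barrier less the hydrogen member's, goes from +2.9 kcal/mol to +1.8 kcal/mol: a move of 1.1 kcal/mol.

Across 150 counted pairs of 119 reactions in this class, the same change of level moves a barrier by 0.3 kcal/mol in the median and a pair's gap by 0.4 kcal/mol, sizes without sign; eight of ten gaps move by 0.7 kcal/mol or less; where the gap is called at M06-2X/def2-TZVP, in 62 pairs, the order holds at ωB97M-V/def2-TZVP in 49, turns in none and is too close to call in 13; the class's count takes in this pair too.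

As for a further pair of this class, the estimate of the gap at ωB97M-V/def2-TZVP is the gap at M06-2X/def2-TZVP, to within 0.7 kcal/mol in eight cases of ten; a barrier by itself moves by 0.3 kcal/mol in the median, no further than a gap (0.4 kcal/mol); these numbers are on the change of level alone, not on how true either level is.

The gap of this pair moves by 1.1 kcal/mol, which lies beyond the 0.7 kcal/mol that covers eight cases of ten; the pair's order holds: the hydrogen member has the lower barrier at M06-2X/def2-TZVP and at ωB97M-V/def2-TZVP.

How often such an estimate holds was counted on some computed cases of the class; for further cases it may hold less often.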